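Two bonds have to be made in `[CH:4]#[N+:1][CH2-:8].CC(C)N(C)[C:6]#[N:5]>>CC(C)N(C)[C:6]1=[N:5][CH2:8][N:1]=[CH:4]1`: C4-C6 and C8-N5. C4 is the ylide carbon that carries one hydrogen, C8 is its methylene end, and N1 stands between them. C6 and N5 are the two atoms of the cyano group, and C6 also bears the nitrogen with the methyl and isopropyl groups. C6-N5 and N1-C4 are each drawn triple on the left and double on the right. The product carries a ring of five atoms.

The step drawn here, read from left to right, is a 1,3-dipolar cycloaddition of a nitrile ylide to a nitrile.

What does it cost to reach the saddle point, and how far does that figure move when the kind of energy changes? One saddle point can be quoted as several barriers, so each kind of energy has to be taken in turn.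

The level is ωB97M-V/def2-TZVP//B3LYP-D3(BJ)/def2-SVP in the gas phase and the energies are given in electronic energy, unless something else is named; a barrier is counted from the separated molecules. The calculation places the saddle point at a 9.1 kcal/mol barrier in electronic energy above the separated molecules at ωB97M-V/def2-TZVP//B3LYP-D3(BJ)/def2-SVP in the gas phase.

What does zero-point energy do to this figure? The computed value is a 10.8 kcal/mol barrier in electronic energy with zero-point energy above the separated molecules at ωB97M-V/def2-TZVP//B3LYP-D3(BJ)/def2-SVP in the gas phase. Going from electronic energy to electronic energy with zero-point energy at B3LYP-D3(BJ)/def2-SVP in the gas phase raises the barrier, counted from the separated molecules, by 1.7 kcal/mol.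

What does enthalpy make of it? Here the step has a 10.1 kcal/mol barrier in enthalpy above the separated molecules at ωB97M-V/def2-TZVP//B3LYP-D3(BJ)/def2-SVP in the gas phase. Going from electronic energy to enthalpy at B3LYP-D3(BJ)/def2-SVP in the gas phase moves the barrier, counted from the separated molecules, by 1.0 kcal/mol, which counts as about the same.

How does free energy place the same saddle point? The plain harmonic treatment yields a 22.5 kcal/mol barrier in free energy (harmonic, 1 atm) above the separated molecules at ωB97M-V/def2-TZVP//B3LYP-D3(BJ)/def2-SVP in the gas phase. Going from electronic energy to free energy (harmonic, 1 atm) at B3LYP-D3(BJ)/def2-SVP in the gas phase raises the barrier, counted from the separated molecules, by 13.4 kcal/mol.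

Does the handling of the soft vibrations matter? The treatment of low modes after Grimme gives each vibration an entropy between that of a harmonic oscillator and that of a free rotor, closer to the rotor the softer the vibration, while zero-point energy and enthalpy stay harmonic. With this treatment the step shows a 23.0 kcal/mol barrier in free energy (low modes after Grimme, 1 atm) above the separated molecules at ωB97M-V/def2-TZVP//B3LYP-D3(BJ)/def2-SVP in the gas phase. Going from electronic energy to free energy (low modes after Grimme, 1 atm) at B3LYP-D3(BJ)/def2-SVP in the gas phase raises the barrier, counted from the separated molecules, by 13.9 kcal/mol.

What remains is the standard state. The change of standard state leads to a 20.6 kcal/mol barrier in free energy (harmonic, 1 M) above the separated molecules at ωB97M-V/def2-TZVP//B3LYP-D3(BJ)/def2-SVP in the gas phase. Its counterpart with the softened modes is a 21.1 kcal/mol barrier in free energy (low modes after Grimme, 1 M) above the separated molecules at ωB97M-V/def2-TZVP//B3LYP-D3(BJ)/def2-SVP in the gas phase. Going from electronic energy to free energy (low modes after Grimme, 1 M) at B3LYP-D3(BJ)/def2-SVP in the gas phase raises the barrier, counted from the separated molecules, by 12.0 kcal/mol.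

Where does the step lead, once the ring has closed? The step has a -64.2 kcal/mol reaction energy in electronic energy between the minima at the two ends of the path at ωB97M-V/def2-TZVP//B3LYP-D3(BJ)/def2-SVP in the gas phase. The calculation also gives a -60.6 kcal/mol reaction energy in electronic energy between the minima at the two ends of the path at B3LYP-D3(BJ)/def2-SVP in the gas phase.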